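Question: how high is the barrier for the addition of the triple bond of `[CH:5]#[C:6]C(C)=O` to the two oxygen atoms of `COC(=O)[N+:1](=[O:3])[O-:2]`, and how far does that number differ from one level of theory to another?

At the saddle point the reacting atoms N1, O2, C6, C5 and O3 form a ring of five atoms, and every bond that changes lies in it. As drawn, N1 in the first reactant carries the ester group and a positive formal charge, O3 is doubly bonded to N1, and O2 bears the negative formal charge. In the second reactant, C5 is the terminal carbon of the triple bond and still holds its hydrogen, while C6 carries the acetyl group. Two bonds form, O3-C5 and O2-C6. In the same step O3-N1 drops to a single bond. C5-C6 is a triple bond in the reactant and a double bond in the product. The product `COC(=O)N1OC=C(C(C)=O)O1` is drawn as a ring of five atoms, with nitrogen, two oxygens and two carbons, and it has no formal charges.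

The saddle point and the minima on both sides were optimised at B3LYP-D3(BJ)/def2-SVP, and each further level here is a single point on those geometries. What height does the saddle point have at the level of its own optimisation, and what does the whole step release? What follows is electronic energy at B3LYP-D3(BJ)/def2-SVP in the gas phase wherever nothing else is named, with each barrier counted from the separated molecules. On these geometries the calculation arrives at a barrier in electronic energy above the separated molecules at B3LYP-D3(BJ)/def2-SVP in the gas phase that comes to 17.1 kcal/mol. For the whole step it reaches a reaction energy in electronic energy between the separate, relaxed molecules of the two sides at B3LYP-D3(BJ)/def2-SVP in the gas phase that comes to -34.4 kcal/mol.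

The next question concerns the basis set: what does B3LYP-D3(BJ)/def2-TZVP give for this saddle point? The single points yield a barrier in electronic energy above the separated molecules at B3LYP-D3(BJ)/def2-TZVP//B3LYP-D3(BJ)/def2-SVP in the gas phase that comes to 21.1 kcal/mol. The step as a whole comes out with a reaction energy in electronic energy between the separate, relaxed molecules of the two sides at B3LYP-D3(BJ)/def2-TZVP//B3LYP-D3(BJ)/def2-SVP in the gas phase that comes to -28.6 kcal/mol. Going from B3LYP-D3(BJ)/def2-SVP to B3LYP-D3(BJ)/def2-TZVP//B3LYP-D3(BJ)/def2-SVP, in electronic energy in the gas phase, raises the barrier, counted from the separated molecules, by 4.0 kcal/mol.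

One level remains, and with it a second functional: what does ωB97X-D/def2-SVP give for the same saddle point? Here the single points yield a barrier in electronic energy above the separated molecules at ωB97X-D/def2-SVP//B3LYP-D3(BJ)/def2-SVP in the gas phase that comes to 21.8 kcal/mol. The step as a whole comes out with a reaction energy in electronic energy between the separate, relaxed molecules of the two sides at ωB97X-D/def2-SVP//B3LYP-D3(BJ)/def2-SVP in the gas phase that comes to -36.8 kcal/mol. Going from B3LYP-D3(BJ)/def2-SVP to ωB97X-D/def2-SVP//B3LYP-D3(BJ)/def2-SVP, in electronic energy in the gas phase, raises the barrier, counted from the separated molecules, by 4.8 kcal/mol.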